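`O=C1[C:3](=O)[O:1][CH:5]1[NH2:9]`

Student: If a paper quotes one barrier for this ring opening, how much does that number depend on the level that produced it?

Tutor: Let us begin with the ring of four atoms in which the bonds change at the saddle point; it contains C3, O1, C5 and N9. The starting molecule is `O=C1[C:3](=O)[O:1][CH:5]1[NH2:9]`. In it the ring oxygen O1 links the ester carbon C3 to C5, and C5 carries the amino nitrogen N9. The product is `O=C([C:3](=O)[NH2:9])[CH:5]=[O:1]`, an open chain. Read the two drawings side by side. C3-N9 forms, which turns the ester carbon into an amide carbon. C3-O1 breaks, so the ring opens. C5-N9 breaks, which frees the nitrogen from its old carbon. C5-O1 rises to a double bond, and C5 ends as an aldehyde carbon. The amino group therefore moves from C5 to C3 while O1 stays with C5.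

The saddle point and the minima on both sides were optimised at B3LYP-D3(BJ)/def2-SVP; every other level is a single point on those geometries. Before any energy, the convention: unless something else is named, an energy here is an electronic energy at B3LYP-D3(BJ)/def2-SVP in the gas phase, and a barrier is counted from the minimum at the reactant end of the path.

What does each of the other levels do to the barrier? How high is the barrier at each of them? And what does the step release or cost from one end of the path to the other?

Take the shifts in turn: set against B3LYP-D3(BJ)/def2-SVP, B3LYP/def2-SVP//B3LYP-D3(BJ)/def2-SVP moves the barrier, counted from the minimum at the reactant end of the path, by 0.8 kcal/mol, which counts as about the same, both in electronic energy in the gas phase. Next in line, set against B3LYP-D3(BJ)/def2-SVP, M06-2X/def2-TZVP//B3LYP-D3(BJ)/def2-SVP raises the barrier, counted from the minimum at the reactant end of the path, by 4.4 kcal/mol, both in electronic energy in the gas phase. For the third one, set against B3LYP-D3(BJ)/def2-SVP, ωB97M-V/def2-TZVP//B3LYP-D3(BJ)/def2-SVP raises the barrier, counted from the minimum at the reactant end of the path, by 2.8 kcal/mol, both in electronic energy in the gas phase.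

Now the barriers themselves, in the same order: on the geometries optimised at B3LYP-D3(BJ)/def2-SVP, the saddle point's and those of the minima on both sides, the barrier in electronic energy above the minimum at the reactant end of the path in the gas phase comes to 45.9 kcal/mol at B3LYP-D3(BJ)/def2-SVP, 46.7 kcal/mol at B3LYP/def2-SVP, 50.3 kcal/mol at M06-2X/def2-TZVP and 48.7 kcal/mol at ωB97M-V/def2-TZVP.

The reaction energies come next. At the geometry's own level the calculation finds a -9.5 kcal/mol reaction energy in electronic energy between the minima at the two ends of the path at B3LYP-D3(BJ)/def2-SVP in the gas phase. The single points then yield a -9.1 kcal/mol reaction energy in electronic energy between the minima at the two ends of the path at B3LYP/def2-SVP//B3LYP-D3(BJ)/def2-SVP in the gas phase. After that stands a -7.1 kcal/mol reaction energy in electronic energy between the minima at the two ends of the path at M06-2X/def2-TZVP//B3LYP-D3(BJ)/def2-SVP in the gas phase. The list closes with a -5.9 kcal/mol reaction energy in electronic energy between the minima at the two ends of the path at ωB97M-V/def2-TZVP//B3LYP-D3(BJ)/def2-SVP in the gas phase.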